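Bonds to make and break in `CC(=O)[C@@]1(C)C[C@:2]2(C)[N:6]=[CH:7][C@H:1]1[N:5]=[N:3]2>>CC(=O)[C@@]1(C)C[C:2](C)=[N:6][CH:7]=[CH:1]1.[N:5]#[N:3]`: C2-N3 and N5-C1 have to break, and no atom pair gets a new bond. The other four changes are changes of order. C2-N6 rises to a double bond, C1-C7 rises to a double bond, C7-N6 drops to a single bond, and N3-N5 rises to a triple bond.

Now the reactant, `CC(=O)[C@@]1(C)C[C@:2]2(C)[N:6]=[CH:7][C@H:1]1[N:5]=[N:3]2`, read atom by atom. C1 and C2 are the bridgeheads of a bicycle, and three two-atom bridges run between them. One bridge is N3 and N5, joined by a double bond, with N3 on C2 and N5 on C1. The second is N6 and C7, also joined by a double bond, with N6 on C2 and C7 on C1. The third is all carbon: a methylene bonded to C2 and a quaternary carbon bonded to C1, and that quaternary carbon bears a methyl group and the acetyl group. C2 carries a methyl group of its own, and C1 carries one hydrogen. Any two of the bridges make a six-membered ring.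

Cut both bonds to the N3-N5 bridge and that unit leaves as dinitrogen, `N#N`. What stays behind is a single six-membered ring, `CC(=O)[C@]1(C)[CH:1]=[CH:7][N:6]=[C:2](C)C1`, running C2, N6, C7, C1, the quaternary carbon, the methylene. The two double bonds of that ring are C2-N6 and C1-C7, with C7-N6 a single bond between them. Of the three stereocentres drawn in the reactant, the quaternary carbon is the one left in the product.

So how high is the saddle point between the bicycle and the two products?

Energies are electronic, at B3LYP-D3(BJ)/def2-SVP; the barrier is counted from the minimum at the reactant end of the path; each number in a solvent rests on single points at the gas-phase geometries and is set against the gas phase; 0.5 kcal/mol or less counts as about the same. The calculation gives this step a barrier of 7.1 kcal/mol in the gas phase. The acetyl group and the two methyl groups hold none of the six changing bonds. With the conductor-like model, acetonitrile raises the barrier by 1.7 kcal/mol; toluene raises it by 0.9 kcal/mol. With SMD, acetonitrile raises the barrier by 2.0 kcal/mol; toluene raises it by 0.8 kcal/mol. Which of the two continuum models is used, the conductor-like one or SMD, moves the barrier by no more than 0.5 kcal/mol for either solvent. By charge is meant the IAO charge. The labelled atoms are the bridgeheads C1 and C2, N3 and N5 of the departing bridge, and N6 and C7 of the bridge that stays; at them C2-N3 and N5-C1 break, C2-N6 and C1-C7 rise to double bonds, N3-N5 rises to a triple bond, and C7-N6 drops to a single bond. Signs aside, the labelled atoms bear about as much charge at the transition state as at the reactant end of the path. Of every 100 steps computed alike whose labelled atoms bear about as much charge, signs aside, at the transition state, acetonitrile in the conductor-like model lowers the barrier in 54, leaves it about the same in 33 and raises it in 13: this step is one of the 13 with the higher barrier; in SMD acetonitrile raises this step's barrier.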